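Study note, reaction as drawn: `Cc1no[cH:1][n:9]1>>Cc1n[o+][c-:1][nH:9]1`. C1 carries H1 and has the ring oxygen and N9 as neighbours; N9 carries no hydrogen and has C1 and the ring carbon bearing the methyl group as neighbours. This step is classed by the bonds that change in it: a hydrogen-nitrogen bond forms and a carbon-hydrogen bond breaks; the other members are steps that start from one molecule, taken from two public data sets and computed anew, that share this pattern. Membership goes by the changing bonds and by which of them share an atom, not by what else the molecule bears; the largest member has 9 non-hydrogen atoms. The reactant is a methyl-substituted oxadiazole, a neutral five-membered ring of two carbons, two nitrogens and one oxygen. The methyl group stands on the carbon between the two nitrogens, and the oxygen is bonded to the other ring nitrogen, the one that is not N9. C1 and N9 are bonded to each other, so H1 shifts between neighbouring ring atoms: C1-H1 breaks and N9-H1 forms in the same step. Both sides are single molecules of one formula, which makes this an isomerisation by a shift of one hydrogen across one ring bond. What is new in the product: N9 bears the former H1, C1 bears no hydrogen and a formal negative charge, and the ring oxygen bears a formal positive charge, with no net charge on the molecule. On geometries from B3LYP-D3(BJ)/def2-SVP throughout: electronic energies in the gas phase, with barriers from the minimum at the reactant end of the path. This step's barrier reads 77.0 kcal/mol at B3LYP/def2-SVP and 76.9 kcal/mol at B3LYP-D3(BJ)/def2-SVP, a move by -0.1 kcal/mol. Among the 223 steps of its class computed alike the median move is -0.2 kcal/mol; between -0.6 kcal/mol and +0.2 kcal/mol lie eight of ten: this step lies inside that span. The class's median move is small, -0.2 kcal/mol, so it is the allowance that counts; what carries over to a next step computed alike is the barrier at B3LYP/def2-SVP plus the class's median, with an allowance of 0.4 kcal/mol, as an estimate of the barrier at B3LYP-D3(BJ)/def2-SVP: eight of ten or more of the counted steps lay inside. 0.1 kcal/mol is this step's miss with nothing added, 0.1 kcal/mol its miss with the median added (77.0 kcal/mol gives 76.8 kcal/mol, against 76.9 kcal/mol at B3LYP-D3(BJ)/def2-SVP); the second is within the allowance. The 223 steps counted include this step.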